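`[Pd:6]<-1([Br:1])([c:2]2ccccc2-c2cc(c3c(c(oc3c2)C(=O)OCC)C)O)(<-[CH2:5]=[CH:3]1C(=O)OC)<-[P:4](c1ccccc1)(c1ccccc1)c1ccccc1`

The organic partner is a benzene ring held on Pd6 through C2. The ring carbon beside C2 carries a benzofuran with a hydroxy, a methyl and an ethyl ester group. Methyl acrylate sits on the same Pd6, held side-on through C3 and C5, and C3 bears the methyl ester. Here is the step:

`[Pd:6]<-1([Br:1])([c:2]2ccccc2-c2cc(c3c(c(oc3c2)C(=O)OCC)C)O)(<-[CH2:5]=[CH:3]1C(=O)OC)<-[P:4](c1ccccc1)(c1ccccc1)c1ccccc1>>[Pd:6]<-12(<-[P:4](c3ccccc3)(c3ccccc3)c3ccccc3)(<-[c:2]3(c(ccc[cH]13)-c1cc3oc(C(OCC)=O)c(C)c3c(O)c1)[CH2:5][C@H:3]2C(=O)OC)[Br:1]`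

As drawn, the step is an insertion of an alkene into a bond between palladium and an aryl carbon. In the starting complex Pd6 carries triphenylphosphine and bromide. The geometries and energies were obtained with a neural network potential, OrbMol v2. As drawn, C2-C5 forms, Pd6-C5 breaks, Pd6-C2 loosens and C3-C5 drops from a double to a single bond. This is one step of the cycle, from a complex taken as formed.

Reading the finish off the drawing, C2 and C5 are bonded, and Pd6, C2, C5 and C3 make up one ring. C3 stays on Pd6 and still bears its ester. The drawing leaves a few things open. What lies opposite what on Pd6? On Pd6, C2 lies opposite Br1 at the start and C3 opposite P4 at the end, and no rearranged form was examined. Does the alkene have to turn before it reacts? At the start the alkene already lies in the plane of the other ligands, and the cost of turning it from an upright form is not counted. What becomes of the benzene ring on Pd6 at the finish? At the end the ring that moved is held side-on by Pd6, through C2 and a neighbouring carbon, drawn as two arrows.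

How far along is the top? At the top C2-C5 comes to 1.98 Å; it is 2.68 Å at the outset and 1.53 Å at the finish. At the outset Pd6-C2 is 2.03 Å, at the top 2.12 Å. Pd6-C5 passes from 2.37 Å through 2.34 Å at the top to 2.68 Å. Now the alkene carbons. C3-C5 goes from 1.35 Å through 1.42 Å at the top to 1.52 Å. At the top Pd6-C3 is 2.12 Å, at the finish 2.07 Å. Then the other ligands on Pd6. Pd6-P4 moves from 2.28 Å at the outset to 2.33 Å at the top and to 2.40 Å at the finish. Pd6-Br1 is 2.54 Å at the outset, 2.48 Å at the top and 2.44 Å at the finish. At the outset the angle P4-Pd6-Br1 is 86°, at the top 87°, at the finish 87°.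

OrbMol v2 imitates ωB97M-V/def2-TZVPD, and a small network taught at this level on similar steps corrected the electronic energies. Now the energies. The scale is gas-phase electronic energy, from the starting form. This step has a barrier that comes to 11.6 kcal/mol. A single initial conformer lies behind the barrier. The step ends 8.4 kcal/mol below its start. The end form faces 20.0 kcal/mol for the reverse step.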